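Which bonds have to be made and broken in `C[N-:2][N+:6]#[C:8]C(F)(F)F.CC(=O)O[CH:7]=[CH2:9]>>CC(=O)O[C@@H:7]1[C:8](C(F)(F)F)=[N:6][N:2](C)[CH2:9]1`?

The step drawn here, read from left to right, is a 1,3-dipolar cycloaddition of a nitrile imine to an alkene.

Two bonds are new on the product side: C8-C7 and N2-C9. Nothing on the left comes apart completely. C8-N6, triple as drawn, drops to a double bond, and C7-C9 drops to a single bond.

What are the two molecules on the left? The first has three reacting atoms in a chain, N2, N6 and C8. N2 carries a methyl group and a formal negative charge, N6 carries a formal positive charge, and C8 carries a trifluoromethyl group. The second is vinyl acetate: C7 bears one hydrogen and the oxygen of the acetate group, and C9 is a methylene end.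

Which end meets which? The carbon end of the first molecule, C8, meets the acetate-bearing C7, and its nitrogen end, N2, meets the methylene C9.

What stands on the right? A single molecule with a ring of five atoms, in the order C7, C8, N6, N2, C9, and with no formal charges. C7 is a stereocentre, drawn as one configuration.

Both levels are run on one set of geometries, from B3LYP-D3(BJ)/def2-SVP; the energies are electronic, in the gas phase; by reaction energy is meant the difference between the separate, relaxed molecules of the two sides.

For this step the calculation gives a reaction energy of -68.0 kcal/mol at M06-2X/def2-TZVP and of -71.3 kcal/mol at ωB97M-V/def2-TZVP, a shift of -3.3 kcal/mol.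

In this class, with 323 steps counted, shifts run from -4.1 kcal/mol to -2.9 kcal/mol in eight cases of ten, with a median of -3.4 kcal/mol; among those counted, this step lies inside that span.

On a further step of the class, take 3.4 kcal/mol off its reaction energy at M06-2X/def2-TZVP to estimate the one at ωB97M-V/def2-TZVP, with a margin of 0.7 kcal/mol (how far that span reaches from its median); what the margin covers is the shift's spread among the counted steps, not the error of either level.

On this step: -68.0 kcal/mol less 3.4 kcal/mol gives -71.4 kcal/mol; the calculation at ωB97M-V/def2-TZVP has -71.3 kcal/mol; the two values lie 0.1 kcal/mol apart, inside the margin.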